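The ring of `C[C:8]1=[C:4](c2ccoc2)[CH2:5][C:9](=O)[O:6][CH2:2]1` counts six atoms: C8, C4, C5, C9, O6 and C2. A methyl group sits on C8 and a furan ring on C4, so both substituents stand on the two ends of the ring double bond. C5 is a methylene between C4 and the carbonyl carbon C9, and C2 is a methylene between C8 and the ring oxygen O6. Neither substituent stands directly on a bond that has to break. The step as drawn is `C[C:8]1=[C:4](c2ccoc2)[CH2:5][C:9](=O)[O:6][CH2:2]1>>C[C:8]([C:4](c1ccoc1)=[CH2:5])=[CH2:2].O=[C:9]=[O:6]`. C5-C9 breaks and C2-O6 breaks. C5-C4 rises to a double bond, C8-C2 rises to a double bond, O6-C9 rises to a double bond, and C4-C8 drops to a single bond. The furan ring is carried along unchanged on C4, and C9 leaves with both of its oxygen atoms.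

As drawn, from left to right, this step is a retro-hetero-Diels-Alder loss of carbon dioxide from a 3,6-dihydro-2-pyranone to a diene.

The forecaster reasoned that the breaking of both bonds at once would be demanding, with a small, rigid triatomic as one product. It expected the furan ring and the methyl group to lower the barrier only mildly. For the balance of the step, it expected the stability of carbon dioxide and the conjugation of the diene to roughly offset the lost bonds and the lost ester stabilization. The forecaster concluded that the step would be slightly uphill in electronic energy.

For the numbers that address these questions, the level is ωB97M-V/def2-TZVP//B3LYP-D3(BJ)/def2-SVP in the gas phase and the energies are given in electronic energy, unless something else is named; a barrier is counted from the reactant at its lowest located minimum. The climb to the saddle point comes out as a barrier in electronic energy above the reactant at its lowest located minimum at ωB97M-V/def2-TZVP//B3LYP-D3(BJ)/def2-SVP in the gas phase that comes to 43.2 kcal/mol. The blind forecast of 43.0 kcal/mol for the barrier in electronic energy above the reactant at its lowest located minimum at ωB97M-V/def2-TZVP//B3LYP-D3(BJ)/def2-SVP in the gas phase was 0.2 kcal/mol too low, which counts as a hit.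

The path itself begins at a minimum on the reactant side, and that minimum is a starting point of its own. This starting point yields a barrier in electronic energy above the minimum at the reactant end of the path at ωB97M-V/def2-TZVP//B3LYP-D3(BJ)/def2-SVP in the gas phase that comes to 43.0 kcal/mol.

The geometries can stay fixed while the method of the energy evaluation changes. The barrier in electronic energy above the reactant at its lowest located minimum in the gas phase, always with the saddle point and the minima on both sides as optimised at B3LYP-D3(BJ)/def2-SVP, comes to 37.4 kcal/mol at B3LYP-D3(BJ)/def2-SVP, 43.7 kcal/mol at M06-2X/6-311+G(d,p), 44.8 kcal/mol at M06-2X/def2-TZVP, 41.0 kcal/mol at ωB97X-D/6-311+G(d,p) and 43.2 kcal/mol at ωB97M-V/def2-TZVP. Each of these can be set beside the method that produced the geometries. Set against B3LYP-D3(BJ)/def2-SVP, M06-2X/6-311+G(d,p)//B3LYP-D3(BJ)/def2-SVP raises the barrier, counted from the reactant at its lowest located minimum, by 6.3 kcal/mol, both in electronic energy in the gas phase. Likewise, set against B3LYP-D3(BJ)/def2-SVP, M06-2X/def2-TZVP//B3LYP-D3(BJ)/def2-SVP raises the barrier, counted from the reactant at its lowest located minimum, by 7.4 kcal/mol, both in electronic energy in the gas phase. In the same comparison, set against B3LYP-D3(BJ)/def2-SVP, ωB97X-D/6-311+G(d,p)//B3LYP-D3(BJ)/def2-SVP raises the barrier, counted from the reactant at its lowest located minimum, by 3.6 kcal/mol, both in electronic energy in the gas phase.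

The step ends at the diene `C=C(C)C(=C)c1ccoc1` and carbon dioxide `O=C=O`, and the calculation assigns this outcome a reaction energy in electronic energy between the separate, relaxed molecules of the two sides at ωB97M-V/def2-TZVP//B3LYP-D3(BJ)/def2-SVP in the gas phase that comes to 3.8 kcal/mol. The blind forecast of 4.0 kcal/mol for the reaction energy in electronic energy between the separate, relaxed molecules of the two sides at ωB97M-V/def2-TZVP//B3LYP-D3(BJ)/def2-SVP in the gas phase was 0.2 kcal/mol too high, which counts as a hit. The path's own end points give a reaction energy in electronic energy between the minima at the two ends of the path at ωB97M-V/def2-TZVP//B3LYP-D3(BJ)/def2-SVP in the gas phase that comes to 0.0 kcal/mol. The same pair of end points also shows a reaction energy in electronic energy between the minima at the two ends of the path at B3LYP-D3(BJ)/def2-SVP in the gas phase that comes to 0.0 kcal/mol.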